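In the alcohol `[OH:9][CH2:5]c1ncco1`, C5 bears the hydroxyl oxygen O9 and the hydrogen H5, and it sits on the oxazole ring at the carbon between ring oxygen and ring nitrogen. In the aldehyde `COC[CH:3]=[O:7]`, C3 is the carbonyl carbon, double-bonded to O7, and its neighbour is a methylene group that carries a methoxy group. The full change is `c1coc([CH2:5][OH:9])n1.COC[CH:3]=[O:7]>>c1coc([CH:5]=[O:9])n1.COC[CH2:3][OH:7]`. H5-C5 and O9-H9 break, H5-C3 and H9-O7 form, C5-O9 rises to a double bond and C3-O7 drops to a single bond. As drawn, from left to right, this step is an uncatalysed transfer of two hydrogens from an alcohol to a carbonyl group.

The forecaster reasoned that O9-H9 and H5-C5 would both have to be substantially broken while the new bonds would be only partly made, since no metal or base would polarize the partners. The oxazole ring was expected to help somewhat because the new carbonyl at C5 would be conjugated with it. The forecaster thought that the methoxy group would make the aldehyde a slightly better hydride acceptor. Neither aid should remove the cost of breaking both bonds. The forecaster reasoned that conjugation with the ring would stabilize the product aldehyde, and that the methoxy group would somewhat destabilize the starting aldehyde. The exchange should therefore be mildly downhill.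

How high is the saddle point? Here the level is ωB97M-V/def2-TZVP//B3LYP-D3(BJ)/def2-SVP in the gas phase, energies are told in electronic energy and a barrier is measured from the separated molecules, save where something else is named. The calculation gives a barrier of 28.2 kcal/mol at ωB97M-V/def2-TZVP//B3LYP-D3(BJ)/def2-SVP in the gas phase, in electronic energy, above the separated molecules. The blind forecast of 36.0 kcal/mol for the barrier in electronic energy above the separated molecules at ωB97M-V/def2-TZVP//B3LYP-D3(BJ)/def2-SVP in the gas phase was 7.8 kcal/mol too high.

The count can also start elsewhere. The same saddle point presents a barrier of 34.4 kcal/mol at ωB97M-V/def2-TZVP//B3LYP-D3(BJ)/def2-SVP in the gas phase, in electronic energy, above the complex of the two partners. Counted from the complex of the two partners the barrier in electronic energy at B3LYP-D3(BJ)/def2-SVP in the gas phase is 9.8 kcal/mol higher than counted from the separated molecules. One caution: in a basis of this size each partner borrows the other's basis functions once the two are close, which lowers the complex and the transition state by a few kcal/mol against the separated molecules (basis-set superposition).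

The same geometries can then be taken to other levels. With the saddle point and the minima on both sides kept as optimised at B3LYP-D3(BJ)/def2-SVP, the barrier in electronic energy above the separated molecules in the gas phase comes to 17.6 kcal/mol at B3LYP-D3(BJ)/def2-SVP, 20.8 kcal/mol at B3LYP-D3(BJ)/6-31G(d), 24.8 kcal/mol at M06-2X/6-31G(d), 26.8 kcal/mol at ωB97X-D/6-311+G(d,p) and 28.2 kcal/mol at ωB97M-V/def2-TZVP. Set against the level of the geometries, going from B3LYP-D3(BJ)/def2-SVP to B3LYP-D3(BJ)/6-31G(d)//B3LYP-D3(BJ)/def2-SVP, in electronic energy in the gas phase, raises the barrier, counted from the separated molecules, by 3.2 kcal/mol. Likewise, going from B3LYP-D3(BJ)/def2-SVP to M06-2X/6-31G(d)//B3LYP-D3(BJ)/def2-SVP, in electronic energy in the gas phase, raises the barrier, counted from the separated molecules, by 7.2 kcal/mol, and going from B3LYP-D3(BJ)/def2-SVP to ωB97X-D/6-311+G(d,p)//B3LYP-D3(BJ)/def2-SVP, in electronic energy in the gas phase, raises the barrier, counted from the separated molecules, by 9.2 kcal/mol.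

Solvent models come last. In the first case, going from the gas phase to a conductor-like polarizable continuum model of acetonitrile at B3LYP-D3(BJ)/def2-SVP, in electronic energy, raises the barrier, counted from the separated molecules, by 1.5 kcal/mol. For the same solvent in the other model, going from the gas phase to the SMD (solvation model based on density) continuum model of acetonitrile at B3LYP-D3(BJ)/def2-SVP, in electronic energy, moves the barrier, counted from the separated molecules, by 0.6 kcal/mol: the two values count as about the same. Changing the solvent, going from the gas phase to a conductor-like polarizable continuum model of toluene at B3LYP-D3(BJ)/def2-SVP, in electronic energy, moves the barrier, counted from the separated molecules, by 0.9 kcal/mol: the two values count as about the same. With the remaining model, going from the gas phase to the SMD (solvation model based on density) continuum model of toluene at B3LYP-D3(BJ)/def2-SVP, in electronic energy, moves the barrier, counted from the separated molecules, by 0.5 kcal/mol: the two values count as about the same.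

What remains is where the step leads. The path has a 2.6 kcal/mol reaction energy at ωB97M-V/def2-TZVP//B3LYP-D3(BJ)/def2-SVP in the gas phase, in electronic energy, between the minima at the two ends of the path. The geometry level gives a 1.0 kcal/mol reaction energy at B3LYP-D3(BJ)/def2-SVP in the gas phase, in electronic energy, between the minima at the two ends of the path. The exchange carries a -1.1 kcal/mol reaction energy at ωB97M-V/def2-TZVP//B3LYP-D3(BJ)/def2-SVP in the gas phase, in electronic energy, between the separate, relaxed molecules of the two sides. The blind forecast of -3.0 kcal/mol for the reaction energy in electronic energy between the separate, relaxed molecules of the two sides at ωB97M-V/def2-TZVP//B3LYP-D3(BJ)/def2-SVP in the gas phase was 1.9 kcal/mol too low, which counts as a hit.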